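`COC(=O)[C:10]1=[C:8](c2ccccc2)[N:4](C)[C:2](=[O:7])[C:6]1=[O:9]`

A methyl ester group sits on C10 and a phenyl group on C8, and these two carbons share the carbon-carbon double bond of the ring. A methyl group sits on N4, the neighbour of C8. C2 stands between N4 and C6 and carries O7 as a carbonyl oxygen. C6 stands between C2 and C10 and carries O9 as a second carbonyl oxygen, so the two carbonyl carbons are neighbours. The reaction as drawn is `COC(=O)[C:10]1=[C:8](c2ccccc2)[N:4](C)[C:2](=[O:7])[C:6]1=[O:9]>>COC(=O)[C:10](/[C:8](c1ccccc1)=[N:4]/C)=[C:6]=[O:9].[C-:2]#[O+:7]`. As drawn, from left to right, this step is a loss of carbon monoxide from a pyrrole-2,3-dione to an imidoylketene. The reactant `COC(=O)C1=C(c2ccccc2)N(C)C(=O)C1=O` is a five-membered ring of one nitrogen atom and four carbon atoms, and no ring atom bears hydrogen. The products are the open chain `C/N=C(/C(=C=O)C(=O)OC)c1ccccc1` and the diatomic molecule `[C-]#[O+]`.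

Two bonds break, N4-C2 and C2-C6, and both end at the same carbon. C2 departs with O7 and with no other atom. The remaining atoms of the ring stay connected as a chain that runs from N4 through C8 and C10 to C6 and on to O9. No bond forms between atoms that stand apart in the reactant. Every other change as drawn lies in a bond that is already there. N4-C8 rises to a double bond. C10-C8 drops to a single bond. C6-C10 rises to a double bond, and C6 becomes the central carbon of the ketene unit, with C10 and O9 as its two neighbours. C2-O7 rises to a triple bond, and the drawing of the product places a formal negative charge on C2 and a formal positive charge on O7. At N4 the reactant has three bonds to carbon, to the methyl group, C8 and C2; the open chain has the methyl group and C8 as the neighbours of N4. C10 has the same three neighbours at both ends, the ester carbon, C8 and C6. C8 keeps its phenyl group, and C10 keeps its methyl ester group.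

Counted from the minimum at the reactant end of the path, the energies are electronic, at B3LYP-D3(BJ)/def2-SVP in the gas phase; how far a bond has come is measured by the share made of its change in Wiberg bond order from end to end of the path. 46.0 kcal/mol up to the saddle point, +36.6 kcal/mol from end to end of the path. The saddle point has N4-C2 at 2.11 Å (bond order 0.30) and C2-C6 at 2.27 Å (bond order 0.24). On the mean the two breaking bonds have come 73% of their way at the saddle point; the 227 steps of its class computed alike show a median of 74%, eight of ten between 71% and 77%: this step lies inside that span. Of these steps the half with a reaction energy of +38.0 kcal/mol or under has its saddle points at a median of 73%, the other half at 76%: in this class the bonds have come less far at the saddle points of the less uphill steps; this step is of the less uphill half. Beside two other classes computed alike, from the most downhill on, each with its median reaction energy and the median of how far the bonds have come at its saddle points: 63 steps of the kind a 1,3-dipolar cycloaddition of a nitrile imine to a nitrile: -79.2 kcal/mol, 17%; 97 steps of the kind a [2,3]-sigmatropic rearrangement of an allylic sulfoxide or selenoxide (the Mislow-Evans type): -10.3 kcal/mol, 45%; this step's own class, 227 steps: +38.0 kcal/mol, 74%. On a next step of this step's class allow for 3 points to either side of the class's median: eight of ten or more of its steps lie within that; less far the less uphill that next step is. With the geometries unchanged, a better level, ωB97M-V/def2-TZVP, gives this step a reaction energy of +27.0 kcal/mol. At ωB97M-V/def2-TZVP the median reaction energy for this step's class would be about +29 kcal/mol in place of +38.0 kcal/mol. At ωB97M-V/def2-TZVP the median reaction energy for the [2,3]-sigmatropic rearrangement of an allylic sulfoxide or selenoxide would be about -1 kcal/mol in place of -10.3 kcal/mol. By experiment, the equilibrium between an allylic sulfoxide and its sulfenate usually lies on the side of the sulfoxide.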